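`[Au+:3]<-1(<-[C:6](c2c(c(cc(Br)c2)C(=[O:7])NCc2ccccc2)[NH2:4])#[C:2]1C)<-[C:5]1N(C(=C(C)N1C)C)C`

Bond formation and bond breaking at C2 define this step: `[Au+:3]<-1(<-[C:6](c2c(c(cc(Br)c2)C(=[O:7])NCc2ccccc2)[NH2:4])#[C:2]1C)<-[C:5]1N(C(=C(C)N1C)C)C>>[Au:3](<-[C:5]1N(C)C(=C(C)N1C)C)[C:6]1c2cc(Br)cc(C(=[O:7])NCc3ccccc3)c2[NH2+:4][C:2]=1C`. In the drawing C2-N4 forms while Au3-C2 breaks. What happens here is the attack of an ortho heteroatom on an aryl alkyne bound to gold. At the start Au3 carries a tetramethyl imidazolylidene carbene, and the same metal holds C2 and C6 side-on. C2 carries a methyl group, and C6 carries the aryl ring. On that ring, the amine nitrogen N4 with its H4 sits ortho to C6, a benzyl amide with its oxygen O7 sits beside N4, and a bromine sits para to N4. The end drawing has Au3 bonded to C5 and C6, and a five-membered ring passes through N4, C2 and C6. The source of geometries and energies is OrbMol v2 (a neural network potential). The system is a singly charged cation, computed without a counterion.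

The forecaster was given the structures, the type of step, the method and a remark on the start, but no number. The forecaster judged that the carbene, a strong electron donor, left the cationic gold only a moderate pull on the alkyne, and it expected Au3 to slip toward C6 as N4 attacked C2. It reasoned that N4 was a weak nucleophile, its electrons drawn into a ring bearing an electron-poor amide and a bromine, and that the five-membered closure was strained, with the methyl on C2 adding slight hindrance. Against this, it expected O7 to accept a hydrogen bond from the developing ammonium hydrogen H4, easing both the saddle point and the product in the gas phase, and it settled on a moderate barrier. It weighed the new carbon-nitrogen and gold-carbon sigma bonds against the lost alkyne pi bond, the lost amine conjugation and the charge on a bare acidic nitrogen, and it expected modest exothermicity. It judged the saddle point fairly early to central, with the hold on C2 already stretched.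

The calculation comes next. OrbMol v2 aims to copy ωB97M-V/def2-TZVPD; a small network trained at that level on like steps corrected the electronic energies. Zero-point energy is left out of the electronic energies. Barriers are counted from the first minimum, as gas-phase electronic energy. The step takes a climb of 14.8 kcal/mol to the saddle point. A single initial conformer stands behind the barrier. Counted from the start, the final form is 11.2 kcal/mol lower, which leaves a barrier that comes to 26.0 kcal/mol for the way back. How good was the forecast on the energies? On the barrier the forecaster offered 13.0 kcal/mol, which is 1.8 kcal/mol too low, and the guess of -7.0 kcal/mol for end minus start lay 4.2 kcal/mol too high.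

C2-N4 moves from 2.31 Å at the top to 1.50 Å at the finish; on C2-N4 in the transition structure the forecaster offered 2.02 Å, which is 0.29 Å too short. Au3-C2 stands at 2.68 Å at the top, against 2.27 Å at the outset and 3.05 Å at the finish; for Au3-C2 at the saddle the guess stood at 2.70 Å, 0.02 Å too long. Au3-C6 is 2.28 Å at the outset, 2.09 Å at the top and 2.05 Å at the finish. At the outset C6-C2 is 1.23 Å, at the top 1.26 Å, at the finish 1.34 Å. The angle Au3-C6-C2 goes from 74° through 104° at the top to 127°. At the top the angle C5-Au3-C6 is 176°, at the finish 179°. At the top Au3-C5 stands at 2.04 Å; it is 2.03 Å at the outset and 2.05 Å at the finish. The distance H4···O7 is 1.9 Å at the outset, 1.9 Å at the top and 2.2 Å at the finish. The remaining steps of the cycle were not calculated.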